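Trust nothing that is not drawn, and start with the drawing: `[CH3:9][OH:1].FC[CH:7]=[O:5]>>[CH2:9]=[O:1].FC[CH2:7][OH:5]`. As drawn, from left to right, this step is an uncatalysed transfer of two hydrogens from an alcohol to a carbonyl group. On the left stands the alcohol `[CH3:9][OH:1]`. Its carbon C9 bears three hydrogens, H9 among them, and its oxygen O1 bears H1. The other molecule, `[O:5]=[CH:7]CF`, has its carbonyl group at C7: O5 is doubly bonded to C7, and C7 carries one hydrogen. The neighbour of C7 is a carbon that bears the fluorine, and that carbon stands in none of the drawn bond changes.

Follow the two named hydrogens across the arrow. H9-C9 breaks and H9-C7 forms; O1-H1 breaks and H1-O5 forms. Two bonds form and two break. C9-O1 rises to a double bond and C7-O5 drops to a single bond. On the right, C9 and O1 make up the carbonyl group of `C=O`, and C7 and O5 carry the alcohol group of `OCCF`, with the fluorine in its old place.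

What the drawing leaves open is height and timing, and those belong to the calculation. Its conventions come here. Barriers are counted from the complex of the two partners; unless something else is named they are given in electronic energy, in the gas phase, at B3LYP-D3(BJ)/def2-SVP. Bond orders are Wiberg bond orders in the IAO basis.

The atoms that change partners are H9 and H1. Where do H9 and H1 stand with respect to C7 and O5, and at what energy? At 6% of the stretch of the path in which the bonds change the electronic energy at B3LYP-D3(BJ)/def2-SVP in the gas phase is 12.2 kcal/mol above the complex of the two partners, with H9-C7 at 1.87 Å (bond order 0.06), H1-O5 at 1.62 Å (0.11), H9-C9 at 1.11 Å (0.89), O1-H1 at 0.98 Å (0.76).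

The next thing to check is the transition state itself. Where on the way does it lie? The transition state lies at 46% of the stretch of the path in which the bonds change. How high is it? The calculation gives a barrier of 30.3 kcal/mol in electronic energy above the complex of the two partners at B3LYP-D3(BJ)/def2-SVP in the gas phase, and beside that stands a barrier of 35.5 kcal/mol in electronic energy above the complex of the two partners at ωB97M-V/def2-TZVP//B3LYP-D3(BJ)/def2-SVP in the gas phase. How far have the four bonds got there? The four forming and breaking bonds have made 50% of their change in bond order at the transition state, on average: by that measure (under 40% early, over 60% late) it is central; where it lies on the way, in per cent of the stretch, is another measure. Does any one of H9-C7, H1-O5, H9-C9 and O1-H1 stand apart from the others at that point? At the transition state, H9-C7, H1-O5, H9-C9 and O1-H1 are about equally far along. Do H9-C9 and O1-H1 change one after the other, or in the same part of the path? Along the path H9-C9 and O1-H1 change together. The path has a single stage.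

Now the same four bonds once more. Which atoms hold H9 and H1 at the next point? At 99% of the stretch of the path in which the bonds change the electronic energy at B3LYP-D3(BJ)/def2-SVP in the gas phase is 11.5 kcal/mol above the complex of the two partners, with H9-C7 at 1.11 Å (bond order 0.89), H1-O5 at 0.98 Å (0.79), H9-C9 at 1.98 Å (0.05), O1-H1 at 1.72 Å (0.08). At 99% of that stretch the path is not yet at its end: the energy there lies 6.9 kcal/mol above the minimum at the product end of the path. The step has a reaction energy in electronic energy between the minima at the two ends of the path at B3LYP-D3(BJ)/def2-SVP in the gas phase that comes to 4.6 kcal/mol.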